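`Fc1c(F)c(F)c([C@@H:2]([CH3:8])[O:3][CH:5]=[O:9])c(F)c1F>>Fc1c(F)c(F)c([CH:2]=[CH2:8])c(F)c1F.[O:3]=[CH:5][OH:9]`

`Fc1ccccc1[C@@H:2]([CH3:8])[O:3][CH:5]=[O:9]>>Fc1ccccc1[CH:2]=[CH2:8].[O:3]=[CH:5][OH:9]`

As drawn, from left to right, either reaction is an ester pyrolysis (syn elimination of an acid from a carboxylic or carbonic ester).

The pentafluorophenyl member and the 2-fluorophenyl member share one reacting core. Each is a formate ester of a secondary alcohol, in which C2 carries the methyl carbon C8 and the ester oxygen O3. O3 is bonded to the formyl carbon C5, whose carbonyl oxygen is O9, and H8 is one of the hydrogens on C8. In both reactions, H8-C8 breaks, H8-O9 forms and C2-O3 breaks. C8-C2 rises to a double bond, O3-C5 rises to a double bond, and C5-O9 drops to a single bond. At the transition state the reacting atoms form a ring of six atoms: C2, O3, C5, O9, H8 and C8.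

The one group that is changed is the aryl group, which stands directly on C2, an atom that loses its bond to O3. In the pentafluorophenyl member, fluorine occupies all five open positions of the benzene ring. In the 2-fluorophenyl member, a single fluorine stands on a ring carbon next to the one bonded to C2, and the other four open positions carry hydrogen.

Each member gives formic acid, with O3 as its carbonyl oxygen and the former H8 on O9. The second product of each member is a styrene, whose vinyl group consists of C2 and C8 and whose aryl group is that of its ester.

The kind of energy and the level stay the same throughout: electronic energy, at B3LYP-D3(BJ)/def2-SVP; two barriers that lie 1.0 kcal/mol or less apart count as too close to call; the geometries come from the gas phase for both media; for either member a barrier is the height above the reactant at its lowest located minimum.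

For the pentafluorophenyl member the barrier in the gas phase is 44.8 kcal/mol, for the 2-fluorophenyl member it is 43.5 kcal/mol, a gap of 1.3 kcal/mol with the 2-fluorophenyl member as the lower.

In a conductor-like polarizable continuum model of toluene the barrier is 44.4 kcal/mol for the pentafluorophenyl member and 42.0 kcal/mol for the 2-fluorophenyl member: the 2-fluorophenyl member has the lower barrier, by 2.4 kcal/mol.

From the gas phase to the conductor-like model of toluene the pentafluorophenyl member's barrier moves by -0.4 kcal/mol and the 2-fluorophenyl member's by -1.5 kcal/mol; the gap between the two, counted as the 2-fluorophenyl member's barrier less the pentafluorophenyl member's, changes from -1.3 kcal/mol to -2.4 kcal/mol, by 1.1 kcal/mol.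

Across 157 counted pairs of 169 reactions in this class, by size, the median move is 0.4 kcal/mol for a barrier and 0.4 kcal/mol for a gap, and eight gaps of ten move by 0.8 kcal/mol or less; where the gap is called in the gas phase, in 105 pairs, the order holds in the conductor-like model of toluene in 100, turns in none and is too close to call in 5; this pair is one of those counted.

If a further pair of this class is in question, the estimate of the gap in the conductor-like model of toluene is the gap in the gas phase, to within 0.8 kcal/mol in eight cases of ten; a single barrier moves no further here than a gap: 0.4 kcal/mol in the median against 0.4 kcal/mol; what is counted is what the change of medium does to a pair's gap, not the error of the continuum model.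

Here the gap moves by 1.1 kcal/mol, which is beyond the allowance of 0.8 kcal/mol; the 2-fluorophenyl member has the lower barrier in the gas phase and in the conductor-like model of toluene alike: the order holds.

How often such an estimate holds was counted on some computed cases of the class; for further cases it may hold less often.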